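The forecaster's first thought on seeing the structures would be to ask which end of one molecule should meet which end of the other. The step as drawn runs `CCC[C:4]#[N+:6][S-:9].C1CC1[CH:1]=[CH2:3]>>CCC[C:4]1=[N:6][S:9][C@@H:1](C2CC2)[CH2:3]1`. The step drawn here, read from left to right, is a 1,3-dipolar cycloaddition of a nitrile sulfide to an alkene. Partner A is `CCC[C:4]#[N+:6][S-:9]`, which bears C4, N6 and S9, and partner B is `[CH2:3]=[CH:1]C1CC1`, which bears C1 and C3.

Partner A is a linear chain of three atoms, C4, N6 and S9, with a propyl chain on C4, a formal positive charge on N6 and a formal negative charge on S9. Partner B carries a cyclopropyl ring on C1, and C3 is its terminal methylene end. The new bonds are C4-C3 and S9-C1. C3-C1 drops to a single bond, and C4-N6 is drawn as a double bond in the product. The product has a five-membered ring.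

The forecaster reasoned that no bond breaks here, so the step should be strongly downhill. It judged partner A to be a reactive dipole, and it inferred a figure for the barrier from that reactivity. For the lengths, the forecaster reasoned that C4 should be the better electrophile and that the terminal carbon C3 should be open to attack. That pair would then sit close at the saddle point. The forecaster expected S9 to stay at a longer distance from C1, since sulfur is large and diffuse and a sulfur-carbon bond should be long by nature. A clearly downhill step with a reactive dipole should also pass through a saddle point that looks like the separated molecules, the forecaster concluded, and so an early one.

Now to the saddle point itself. The calculation locates it with a single imaginary frequency of 333i cm-1, and the path runs in one stage. The optimised structure has C4-C3 at 2.18 Å at the transition state. The forecast of 2.20 Å for C4-C3 is 0.02 Å longer than the calculated value and counts as a hit. At the sulfur end of the dipole, the same structure has S9-C1 at 2.90 Å. The forecast of 2.60 Å for S9-C1 is 0.30 Å shorter than the calculated value. In the finished ring the two new bonds stand with C4-C3 at 1.52 Å at the product end of the path and S9-C1 at 1.87 Å.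

Distances alone leave open how much bonding is present at that point, and for this charges are IAO charges and bond orders are Wiberg bond orders in the IAO basis, at B3LYP-D3(BJ)/def2-SVP. The new bonds carry a C4-C3 bond order of 0.31 at the transition state and an S9-C1 bond order of 0.22. The old multiple bonds show a C4-N6 bond order of 2.18 and a C3-C1 bond order of 1.62. Measured against the whole journey to the ring, C4-C3 has made 31% of its change in bond order, and S9-C1 has made 23% of its change in bond order. On average the two forming bonds stand at 27% of their change in bond order. The blind forecast that the transition state would be early holds: the transition state is early.

Next, the traffic of electrons between the two molecules. In the calculation, partner A has taken up 0.03 e of charge at the transition state, and partner B has given up 0.03 e of charge at the transition state. For the frontier orbitals of the separate molecules, the gap from the HOMO of partner A to the LUMO of partner B at B3LYP-D3(BJ)/def2-SVP, 6.0 eV, is smaller than the gap from the HOMO of partner B to the LUMO of partner A at B3LYP-D3(BJ)/def2-SVP, 6.3 eV.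

That leaves the energy, the number a chemist planning this ring wants most. Throughout, energies are given in electronic energy with zero-point energy at ωB97M-V/def2-TZVP//B3LYP-D3(BJ)/def2-SVP in the gas phase, unless something else is named, and a barrier is counted from the separated molecules. For the whole step the calculation finds a -46.7 kcal/mol reaction energy in electronic energy with zero-point energy between the separate, relaxed molecules of the two sides at ωB97M-V/def2-TZVP//B3LYP-D3(BJ)/def2-SVP in the gas phase. The climb to the saddle point can be split into the price of bending each molecule and the return from their contact: the 13.9 kcal/mol of electronic energy to distort partner A, the 4.5 kcal/mol of electronic energy to distort partner B and the electronic interaction energy of -14.2 kcal/mol between them add up to the barrier of 4.2 kcal/mol in electronic energy above the separated molecules at B3LYP-D3(BJ)/def2-SVP in the gas phase. Last comes the height itself, method by method: the barrier in electronic energy with zero-point energy above the separated molecules in the gas phase, always with the saddle point and the minima on both sides as optimised at B3LYP-D3(BJ)/def2-SVP, comes to 5.0 kcal/mol at B3LYP-D3(BJ)/def2-SVP, 5.2 kcal/mol at B3LYP-D3(BJ)/6-31G(d), 11.7 kcal/mol at M06-2X/def2-TZVP, 9.1 kcal/mol at ωB97X-D/def2-SVP and 10.5 kcal/mol at ωB97M-V/def2-TZVP. The blind forecast of 10.0 kcal/mol for the barrier in electronic energy with zero-point energy above the separated molecules at ωB97M-V/def2-TZVP//B3LYP-D3(BJ)/def2-SVP in the gas phase lies 0.5 kcal/mol under the calculated value and counts as a hit.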